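Exam question: for the step `CCC[C:8]#[N+:9][S-:5].C[C:3]#[C:1]c1ncco1>>CCC[c:8]1[n:9][s:5][c:1](-c2ncco2)[c:3]1C`, followed from left to right, how high is the barrier, where does the transition state lie on the path, and how do the two new bonds change relative to each other?

Two bonds have to be made, C8-C3 and S5-C1, and no bond is broken outright. C8-N9 and C3-C1 are the two triple bonds of the left side; on the right, both stand in the new ring that C8, N9, S5, C1 and C3 make up. On the left, C8 is bonded to N9 and N9 to S5, a chain of three atoms in which N9 bears the formal positive charge and S5 the formal negative charge. C8 carries the propyl group. The alkyne offers C3, which carries the methyl group, and C1, which carries the oxazole ring. C8 meets C3 and S5 meets C1, so N9 stays between C8 and S5 in the new ring, and the oxazole ring ends up on the carbon bonded to sulfur. The oxazole ring itself has no bond on the list of those that change.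

As drawn, from left to right, this step is a 1,3-dipolar cycloaddition of a nitrile sulfide to an alkyne.

Charges are IAO charges and bond orders are Wiberg bond orders in the IAO basis. What follows is electronic energy at B3LYP-D3(BJ)/def2-SVP in the gas phase wherever nothing else is named, with each barrier counted from the complex of the two partners.

The answer runs along the path from the reactant end to the product end. The atoms to watch are C8 and C3 on one side and S5 and C1 on the other. At 25% of the stretch of the path in which the bonds change the electronic energy at B3LYP-D3(BJ)/def2-SVP in the gas phase is 19.9 kcal/mol above the complex of the two partners, with C8-C3 at 2.48 Å (bond order 0.18), S5-C1 at 2.63 Å (0.21).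

Where does the transition state lie? The transition state comes at 26% of the stretch of the path in which the bonds change. Judged by how far the bond changes have come, the transition state is early.

How high is the barrier? The answer is a barrier of 19.8 kcal/mol in electronic energy above the complex of the two partners at B3LYP-D3(BJ)/def2-SVP in the gas phase, and beside it stands a barrier of 22.1 kcal/mol in electronic energy above the complex of the two partners at ωB97M-V/def2-TZVP//B3LYP-D3(BJ)/def2-SVP in the gas phase.

Do S5-C1 and C8-C3 change together or one after the other? At the transition state, S5-C1 and C8-C3 are about equally far along. The path runs in one stage.

Where on the path does each new bond reach the midpoint of its change? C8-C3 reaches half of its change at 53% of the stretch of the path in which the bonds change, and S5-C1 reaches half of its change at 53% of that stretch.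

The same two bonds, C8-C3 and S5-C1, are the ones to read once more. At 73% of the stretch of the path in which the bonds change the electronic energy at B3LYP-D3(BJ)/def2-SVP in the gas phase is 19.6 kcal/mol below the complex of the two partners, with C8-C3 at 1.72 Å (bond order 0.93), S5-C1 at 2.18 Å (0.83).

At 73% of that stretch the path is not yet at its end: the energy there lies 47.9 kcal/mol above the minimum at the product end of the path. The calculation gives a -67.5 kcal/mol reaction energy in electronic energy between the minima at the two ends of the path at B3LYP-D3(BJ)/def2-SVP in the gas phase.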